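Which bonds have to be made and broken in `O=[C:2]1[CH:6]=[CH:5][C@H:3]1Oc1ccccc1>>O=[C:2]=[CH:6]/[CH:5]=[CH:3]\Oc1ccccc1`, among C2-C3, C2-C6, C5-C3 and C6-C5, and what stands at the reacting atoms?

The step drawn here, read from left to right, is an electrocyclic ring opening of a cyclobutenone to a vinylketene.

C2-C3 breaks, and the ring opens there. C2-C6 rises to a double bond. C5-C3 also rises to a double bond, and C6-C5 drops to a single bond.

The reactant is a four-membered carbocycle that holds a carbonyl group, one ring alkene and one saturated ring carbon. In it, C2 is the carbonyl carbon, bonded to C6 and C3. C6 and C5 are the alkene carbons, each with one hydrogen. C3 carries one hydrogen and the phenoxy group, attached through its oxygen, and it is the stereocentre of the drawing.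

The product is an open chain with the carbonyl oxygen at one end and the phenoxy group at the other. C2 carries two double bonds, one to the oxygen and one to C6, and no hydrogen. C3 is an alkene carbon in this structure, with its hydrogen and the phenoxy group, and the drawing places C6 and the phenoxy oxygen cis across C5-C3.

All energies are electronic energies in the gas phase; both levels are run on one set of geometries, from B3LYP-D3(BJ)/def2-SVP; reaction energies are differences between the reactant and the product, each at its lowest located minimum. For this step the calculation gives a reaction energy of -8.7 kcal/mol at M06-2X/def2-TZVP and of -6.3 kcal/mol at ωB97M-V/def2-TZVP; the shift is +2.4 kcal/mol. In this class, with 919 steps counted, the shift has a median of +2.5 kcal/mol, eight of ten from +2.0 kcal/mol to +3.1 kcal/mol; this step is among those counted and lies inside that span. As to a further step of the class, add 2.5 kcal/mol to its reaction energy at M06-2X/def2-TZVP to estimate the one at ωB97M-V/def2-TZVP, with a margin of 0.6 kcal/mol, that span's farthest reach from its median; what the margin covers is the shift's spread among the counted steps, not the error of either level. On this step: -8.7 kcal/mol plus 2.5 kcal/mol gives -6.2 kcal/mol, against -6.3 kcal/mol at ωB97M-V/def2-TZVP; the two values lie 0.1 kcal/mol apart, inside the margin.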